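Student: When `C/[CH:5]=[C:9](O)\[C:6](O)=[N:1]\N` closes to `CC1C(O)=C(O)N1N`, what happens to the bonds along the way, and how high is the climb?

Begin with the bonds. One new bond is made, C5-N1, and it forms between the two ends of a chain of four atoms. Nothing is broken outright. The other three changes are changes of bond order within that same chain. C9-C5 is drawn double in the reactant and drops to a single bond. C6-C9 is drawn single and rises to a double bond. C6-N1 is drawn double and drops to a single bond. The labelled reaction makes this easy to trace: `C/[CH:5]=[C:9](O)\[C:6](O)=[N:1]\N>>C[CH:5]1[N:1](N)[C:6](O)=[C:9]1O`.

Now look at what sits on these atoms. C5 carries a methyl group and one hydrogen. C9 and C6 each carry a hydroxyl group. N1 carries an amino group. All of these groups are still in place in the product, so the whole event is a ring closure within one molecule. The product ring has four members: C5, N1, C6 and C9. At the transition state the reacting atoms likewise form a ring of four atoms.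

That leaves the open questions. How far apart are C5 and N1 where the bond changes begin, and what is the energy there? Where on the path does the transition state lie? How high is the barrier? And where do the atoms stand at the end of the stretch?

Two conventions are needed for the answers. On the energies, what follows is electronic energy at B3LYP-D3(BJ)/def2-SVP in the gas phase wherever nothing else is named, with each barrier counted from the minimum at the reactant end of the path. On the bonding, the bond orders are of Wiberg's kind, in the IAO basis and the charges are IAO charges.

Go to the reactant end of the stretch and look at the gap between the two chain ends: 2% into the stretch of the path in which the bonds change, the electronic energy at B3LYP-D3(BJ)/def2-SVP in the gas phase stands at 30.3 kcal/mol above the minimum at the reactant end of the path; C5-N1 is 2.48 Å long (bond order 0.12).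

The next thing to ask is where the top of the path is. In the calculation, the transition state lies at 57% of the stretch of the path in which the bonds change. By a second criterion, judged by how far the bond changes have come, the transition state is central. As for the new bond itself, C5-N1 is half changed at 55% of the stretch of the path in which the bonds change. On the overall form, the path runs in one stage.

Now the height. The computed path has a 52.1 kcal/mol barrier in electronic energy above the minimum at the reactant end of the path at B3LYP-D3(BJ)/def2-SVP in the gas phase. A single-point energy on the same geometries yields a 51.7 kcal/mol barrier in electronic energy above the minimum at the reactant end of the path at ωB97M-V/def2-TZVP//B3LYP-D3(BJ)/def2-SVP in the gas phase.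

What remains is the product end. Look once again at the distance between C5 and N1, now as an edge of the ring: 100% into the stretch of the path in which the bonds change, the electronic energy at B3LYP-D3(BJ)/def2-SVP in the gas phase stands at 38.8 kcal/mol above the minimum at the reactant end of the path; C5-N1 is 1.59 Å long (bond order 0.87).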